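The bonds to reckon with in `C[C:4]1=[CH:6][CH:1]=[C:2](c2ccccc2F)[CH2:9][S:5](=O)(=O)[CH2:10]1>>C[C:4](/[CH:6]=[CH:1]\[C:2](c1ccccc1F)=[CH2:9])=[CH2:10].O=[S:5]=O` are C9-S5 and C10-S5, and both have to break.

The step drawn here, read from left to right, is a cheletropic loss of sulfur dioxide from a 2,7-dihydrothiepine 1,1-dioxide to a hexa-1,3,5-triene whose middle double bond is cis along the chain.

The reactant is a seven-membered ring made of S5 and six carbons. S5 carries two oxygens, each doubly bonded, and stands between two methylene carbons, C9 and C10. From C9 the ring runs on through C2, C1, C6 and C4 to C10. C2 bears the ortho-fluorophenyl group and is doubly bonded to C1, C4 bears a methyl group and is doubly bonded to C6, and C1 and C6 each carry one hydrogen. C9 is attached to the aryl-bearing carbon and C10 to the methyl-bearing carbon, and these are the two carbons that have to part from sulfur.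

With C9-S5 and C10-S5 gone, S5 leaves with its two oxygens as sulfur dioxide, `O=S=O`, and the ring is open. The organic product `[CH2:10]=[C:4](C)/[CH:6]=[CH:1]\[C:2](=[CH2:9])c1ccccc1F` has three carbon-carbon double bonds in a row: C9-C2, C1-C6 and C4-C10 each rise to a double bond, while C2-C1 and C6-C4 each drop to a single bond. C9 and C10 now stand as terminal methylene ends, with the aryl group on C2 and the methyl group on C4 one atom in from each end.

On geometries from B3LYP-D3(BJ)/def2-SVP throughout: electronic energies in the gas phase, with barriers from the reactant at its lowest located minimum.

Between B3LYP-D3(BJ)/def2-SVP and B3LYP-D3(BJ)/def2-TZVP this step's barrier moves by +4.5 kcal/mol: from 22.2 kcal/mol to 26.7 kcal/mol.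

Of its class 109 steps are computed alike: for them that move has a median of +4.9 kcal/mol, and eight of ten lie between +4.3 kcal/mol and +5.3 kcal/mol: this step lies inside that span.

Take the barrier at B3LYP-D3(BJ)/def2-SVP of a next step computed alike and add the median of its class; the barrier at B3LYP-D3(BJ)/def2-TZVP should lie within 0.6 kcal/mol of that: it held in eight of ten or more of these steps.

Taken as it is, this step's barrier at B3LYP-D3(BJ)/def2-SVP misses the one at B3LYP-D3(BJ)/def2-TZVP by 4.5 kcal/mol; with the median added the sum reads 27.1 kcal/mol and misses by 0.4 kcal/mol: within the allowance.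

This step is one of the 109 steps counted. On the same geometries the more reliable ωB97M-V/def2-TZVP gives this step a barrier of 38.8 kcal/mol.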